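What has to happen to the bonds in `CN(C)C(=O)[N-:5]/[N+:6](C)=[N:1]/C.[CH:9]#[CH:8]>>CN(C)C(=O)[N:5]1[N:6](C)[N:1](C)[CH:9]=[CH:8]1`, and how high is the barrier to it?

Two bonds have to be made, N1-C9 and N5-C8, and none of the drawn bonds has to break. The step drawn here, read from left to right, is a 1,3-dipolar cycloaddition of an azimine to an alkyne.

Take the two molecules one at a time. The azimine is `C/[N:1]=[N+:6](\C)[N-:5]C(=O)N(C)C`, an open chain of three nitrogen atoms, with N6 in the middle and N5 and N1 at the ends. N5 carries a formal negative charge and is bonded to a carbonyl carbon, and that carbon also holds a dimethylamino group. N6 carries a formal positive charge and a methyl group. N1 carries a methyl group as well and is joined to N6 by a double bond, while a single bond joins N6 to N5 as drawn. The partner, `[CH:9]#[CH:8]`, is ethyne: C9 and C8 are joined by a triple bond, and each holds one hydrogen and no other group.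

Now the changes at these atoms. The two ends of the nitrogen chain each take up one carbon of ethyne: N1 is the end that bonds to C9, and N5 is the end that bonds to C8. N1-N6 drops to a single bond. C9-C8 drops to a double bond. At the saddle point the reacting atoms N1, N6, N5, C8 and C9 form a ring of five atoms.

The product is `CN(C)C(=O)[N:5]1[CH:8]=[CH:9][N:1](C)[N:6]1C`. New in it is a five-membered ring of three nitrogen atoms and two carbon atoms, drawn with no formal charges. N1 and N6 each bear a methyl group, N5 bears the carbonyl group with its dimethylamino group, and C8 and C9 each bear one hydrogen.

Counted from the separated molecules; in this class two molecules meet at the saddle point; all at B3LYP-D3(BJ)/def2-SVP, geometries and harmonic frequencies too, as ideal gases at 298.15 K and 1 atm each. A Gibbs free energy of activation adds to the electronic barrier the changes in zero-point energy, thermal enthalpy and, times minus the temperature, entropy. The barrier goes from 9.7 kcal/mol in electronic energy to 22.2 kcal/mol in free energy: by +12.5 kcal/mol. Two molecules become one unit at the saddle point, so free motion turns into vibration: the entropy term alone comes to +12.2 kcal/mol. In the 338 reactions counted for this class the median correction is +13.7 kcal/mol, four in five from +12.1 kcal/mol to +14.7 kcal/mol; here it lies inside that range. For a further reaction of the class: its electronic barrier plus 13.7 kcal/mol, margin 1.6 kcal/mol: enough in at least four of five counted reactions. Here: 23.4 kcal/mol by the sum, 22.2 kcal/mol by the calculation: 1.2 kcal/mol apart, inside the margin.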